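What can be said before any energy is known? Only what the drawings show. In `O=[N+]([O-])c1ccc([N:4]=[N+:7]=[N-:1])cc1` the chain of three nitrogens runs N4, N7, N1. N4 carries the benzene ring, and a nitro group sits opposite it on that ring. N7 is drawn with a positive charge, and N1, the terminal nitrogen, with a negative one and no substituent. In `N#C[C:5](C#N)=[CH2:9]` the double bond joins C5 and C9. C5 carries both cyano groups, and C9 is a bare methylene end.

Which atoms must meet? The two ends of the azide have to find the two ends of the alkene, and a ring of five atoms results. That can happen in two ways. One path runs `O=[N+]([O-])c1ccc([N:4]=[N+:7]=[N-:1])cc1.N#C[C:5](C#N)=[CH2:9]>>N#C[C:5]1(C#N)[N:4](c2ccc([N+](=O)[O-])cc2)[N:7]=[N:1][CH2:9]1`. It goes by the name substituted carbon at substituted nitrogen: N4-C5 and N1-C9 form. The rival, substituted carbon at terminal nitrogen, forms N4-C9 and N1-C5 and leads to `N#CC1(C#N)CN(c2ccc([N+](=O)[O-])cc2)N=N1`. Which pairing meets the lower barrier, and by how much?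

The forecaster reasoned that the alkene would be far poorer in electrons than the azide. It thought that N4 would be the nucleophilic end of the azide and that C9 would be the electrophilic end of the alkene. It reasoned that a bond from N4 to C9 would push negative charge onto C5, where both cyano groups should stabilise it. The forecaster argued that the other pairing would match the ends badly and that the aryl group on N4 would press against the cyano groups on C5. The forecaster expected that the path with the substituted carbon at terminal nitrogen would have the lower barrier, by a clear gap.

Unless the sentence names something else, read every energy as electronic energy at ωB97M-V/def2-TZVP on geometries from B3LYP-D3(BJ)/def2-SVP in the gas phase and every barrier as measured from the separated molecules. On the order of the two barriers, the blind forecast that the substituted carbon at terminal nitrogen path would have the lower barrier holds: the barrier in electronic energy above the separated molecules at ωB97M-V/def2-TZVP//B3LYP-D3(BJ)/def2-SVP in the gas phase on the substituted carbon at terminal nitrogen path, 17.6 kcal/mol, is lower than that on the substituted carbon at substituted nitrogen path, 19.5 kcal/mol. The blind forecast of 4.0 kcal/mol for the gap by which the substituted carbon at terminal nitrogen path would lie below the other, both barriers taken in electronic energy above the separated molecules at ωB97M-V/def2-TZVP//B3LYP-D3(BJ)/def2-SVP in the gas phase, came out 2.1 kcal/mol too large.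

What do the two saddle points look like? Bond orders are Wiberg bond orders in the IAO basis, at B3LYP-D3(BJ)/def2-SVP. Which distances mark the first path? The optimised structure has lengths of 2.30 Å for N4-C5 and 1.88 Å for N1-C9 at the transition state of the substituted carbon at substituted nitrogen path. On the bond-order scale, N4-C5 has covered 25% of the way to its product bond order, and N1-C9 has covered 51% of the way to its product bond order. Put as a single statement, at the transition state of the substituted carbon at substituted nitrogen path, N4-C5 is less advanced than N1-C9.

And the rival path? Its optimised geometry comes to lengths of 1.94 Å for N4-C9 and 2.36 Å for N1-C5 at the transition state of the substituted carbon at terminal nitrogen path. In bond order, N4-C9 has covered 47% of the way to its product bond order, and N1-C5 has covered 27% of the way to its product bond order.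

How wide is the separation between the two saddle points, and to which path does it go? The barrier in electronic energy above the separated molecules at ωB97M-V/def2-TZVP//B3LYP-D3(BJ)/def2-SVP in the gas phase of the substituted carbon at terminal nitrogen path lies 1.9 kcal/mol below that of the substituted carbon at substituted nitrogen path, and the substituted carbon at terminal nitrogen path is favoured over the substituted carbon at substituted nitrogen path, of the paths computed. That verdict belongs to ωB97M-V/def2-TZVP, and the levels tried do not all name the same path.

Where along each path does the saddle point stand? The transition state is early in both paths. Do the two products differ in energy? The reaction energy in electronic energy between the separate, relaxed molecules of the two sides at ωB97M-V/def2-TZVP//B3LYP-D3(BJ)/def2-SVP in the gas phase on the substituted carbon at substituted nitrogen path, -19.5 kcal/mol, and that on the substituted carbon at terminal nitrogen path, -19.6 kcal/mol, are about the same. What remains of the separation at the level of the geometries, B3LYP-D3(BJ)/def2-SVP? The barrier in electronic energy above the separated molecules at B3LYP-D3(BJ)/def2-SVP in the gas phase on the substituted carbon at substituted nitrogen path, 12.6 kcal/mol, and that on the substituted carbon at terminal nitrogen path, 12.5 kcal/mol, are about the same.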